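The bonds to be made and broken here are named by the atom labels of the reaction as drawn: `[CH:3]#[N+:8][CH2-:5].C[N:9](C)/[CH:1]=[CH:7]/C=O>>C[N:9](C)[C@H:1]1[CH2:5][N:8]=[CH:3][C@@H:7]1C=O`. The step drawn here, read from left to right, is a 1,3-dipolar cycloaddition of a nitrile ylide to an alkene. The ylide is a chain of three heavy atoms: C3 carries one hydrogen and is triply bonded to N8, which bears the formal positive charge, and N8 is singly bonded to C5, a methylene end with the formal negative charge. The alkene partner is an open chain with a trans double bond C7-C1, each of these carbons carrying one hydrogen. C1 bears the dimethylamino group through N9, and C7 bears the formyl group. Two bonds are new on the product side: C3-C7 joins the hydrogen-bearing end of the ylide to the formyl-bearing carbon, and C5-C1 joins the methylene end to the amino-bearing carbon. C7-C1 drops to a single bond. The carbon-nitrogen triple bond of the ylide appears in the product as a double bond, and both formal charges are gone. The product is a neutral five-membered ring of four carbons and one nitrogen, in which C1 and C7 are stereocentres.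

The energies are electronic, in the gas phase; the geometries come from B3LYP-D3(BJ)/def2-SVP and stay the same at both levels; each reaction energy is taken between the separate, relaxed molecules of the two sides. From B3LYP/def2-SVP to B3LYP-D3(BJ)/def2-SVP this step's reaction energy goes from -43.5 kcal/mol to -51.5 kcal/mol, a shift of -8.0 kcal/mol. Over 262 counted steps of this class, shifts run from -9.0 kcal/mol to -6.1 kcal/mol in eight cases of ten, with a median of -7.4 kcal/mol; this step, one of those counted, lies inside that span. For a further step of this class, take 7.4 kcal/mol off the value at B3LYP/def2-SVP, and the result estimates its reaction energy at B3LYP-D3(BJ)/def2-SVP, allowing 1.6 kcal/mol, as far as that span reaches from the median; it is the shift's spread that the margin measures: how near either level comes to the true value is another matter. Worked on this step, -43.5 kcal/mol less 7.4 kcal/mol makes -50.9 kcal/mol, against -51.5 kcal/mol at B3LYP-D3(BJ)/def2-SVP; the difference, 0.6 kcal/mol, is inside the margin. B3LYP-D3(BJ)/def2-SVP puts this step's reaction energy too high: on the same geometries ωB97M-V/def2-TZVP gives -61.1 kcal/mol.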